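The question: what separates the barrier of the step `C[C:8](C)=[CH:9]/[C:6](O)=[CH:1]\O>>C[C:8]1(C)[CH:9]=[C:6](O)[CH:1]1O` in two kinds of calculation on one set of geometries, does this step go with its class, and what is to be allowed for on a next step of that class? A class here gathers steps in which the same bonds change; in this step a carbon-carbon bond forms, a carbon-carbon single bond becomes a double bond and two carbon-carbon double bonds become single bonds; its fellow members are steps that start from one molecule, from a public data set, recomputed here. The sorting looks at the changing bonds and at which of them share an atom, at nothing beyond in the molecule; the members hold up to 10 non-hydrogen atoms. At one end of the open-chain diene, C8 carries two methyl groups and is doubly bonded to C9, which carries one hydrogen. At the other end, C1 carries one hydrogen and a hydroxyl group and is doubly bonded to C6, which carries a second hydroxyl group. C6 and C9 are joined by a single bond, and the two double bonds are conjugated. Between the two ends of the diene, the new bond C8-C1 forms. C6-C1 drops to a single bond, C8-C9 drops to a single bond, and C6-C9 rises to a double bond. At the saddle point the reacting atoms form a ring of four atoms. The product is a cyclobutene, with a four-membered carbon ring. In it, C8 now bears two methyl groups and two ring carbons, and C1 bears a hydrogen, a hydroxyl group and two ring carbons. The ring's double bond joins C6, with its hydroxyl group, to C9, with its hydrogen. Barriers from the minimum at the reactant end of the path, in electronic energy, in the gas phase, on geometries optimised at B3LYP-D3(BJ)/def2-SVP. At M06-2X/def2-TZVP this step's barrier is 51.3 kcal/mol, at ωB97M-V/def2-TZVP 49.5 kcal/mol: a move by -1.8 kcal/mol. For that change the class's median is -1.5 kcal/mol over 388 steps computed alike; eight of ten lie between -1.9 kcal/mol and -1.1 kcal/mol; this step lies inside that span. Take the barrier at M06-2X/def2-TZVP of a next step computed alike and add the median of its class; the barrier at ωB97M-V/def2-TZVP should lie within 0.4 kcal/mol of that: eight of ten or more of the counted steps lay inside. With nothing added this step's barrier at M06-2X/def2-TZVP lies 1.8 kcal/mol from the one at ωB97M-V/def2-TZVP; the class's median brings it to 49.8 kcal/mol, which is 0.3 kcal/mol off: within the allowance. The 388 steps counted include this step.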